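Notes on this one, starting from what sits on the reacting atoms as drawn: `Cl[C:7]#[N+:4][O-:8].C[N:6](C)/[CH:2]=[CH:5]/C=O>>C[N:6](C)[C@@H:2]1[C:7](Cl)=[N:4][O:8][C@H:5]1C=O`.

As drawn, from left to right, this step is a 1,3-dipolar cycloaddition of a nitrile oxide to an alkene.

On the nitrile oxide, C7 carries the chlorine and is triple-bonded to N4; N4 has the formal plus charge, and O8, its other neighbour, the formal minus. On the alkene, C2 carries the dimethylamino group through N6, plus one hydrogen. C5, its partner across the double bond, carries the aldehyde group and one hydrogen. Two bonds form: C7-C2 and O8-C5. C2-C5 drops to a single bond. C7-N4 drops to a double bond, and the formal charges on N4 and O8 are gone. The product is a five-membered ring of C2, C7, N4, O8 and C5, and both C2 and C5 are stereocentres in it.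

A barrier is counted from the separated molecules; a solvent model enters by single points alone, on the geometries optimised in the gas phase; every barrier here is an electronic energy at B3LYP-D3(BJ)/def2-SVP. From the gas phase to a conductor-like polarizable continuum model of toluene this step's barrier goes from 8.5 kcal/mol to 10.4 kcal/mol, and the shift is +1.9 kcal/mol. Across the 1,540 steps counted in this class, the same change of medium shifts the barrier by +0.9 kcal/mol in the median, and by +0.5 kcal/mol to +1.5 kcal/mol in eight of ten; this step is one of the counted; it lies above that span. If a further step of this class is in question, the estimate of the barrier in the conductor-like model of toluene is the value in the gas phase plus 0.9 kcal/mol, the margin being 0.6 kcal/mol (so far does the span reach from its median); what the margin covers is the shift's spread among the counted steps, not a model's error; more than half of the median shift is margin here (0.6 kcal/mol of 0.9 kcal/mol): the direction carries to a further step, the size much less so. On the present step 8.5 kcal/mol plus 0.9 kcal/mol comes out at 9.4 kcal/mol, and the calculation in the conductor-like model of toluene has 10.4 kcal/mol, so that 1.0 kcal/mol lies between the two, outside the margin; with nothing added the gap would be 1.9 kcal/mol.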